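Bonds to make and break, read off the drawing `CS(=O)(=O)[C-:3]([N+:5](C)=[CH2:4])[C:6](C(F)(F)F)=[O:7]>>CS(=O)(=O)[C:3]1=[C:6](C(F)(F)F)[O:7][CH2:4][N:5]1C`: C4-O7 is the one bond to make, between the methylene carbon and the carbonyl oxygen, and the list of bonds to break is empty. As drawn, from left to right, this step is a ring closure of an acyl azomethine ylide to a 4-oxazoline. Left side, the ylide: an open chain with the formal minus charge on C3 and the formal plus charge on N5. C3 is bonded to N5 and to C6, N5 is double-bonded to C4, and C6 is double-bonded to O7. Right side, the ring product: a neutral molecule whose ring runs through C3, C6, O7, C4 and N5. Closing C4-O7 changes three other bonds in the drawing. N5-C4 drops to a single bond. C6-O7 drops to a single bond as well. C3-C6 rises to a double bond, which is now the ring's one double bond. Now the substituents at the reacting atoms, the same on both sides. C3 carries the methylsulfonyl group, bonded through sulfur. C6 carries the trifluoromethyl group. N5 carries a methyl group, and C4 carries two hydrogens. One set of geometries, optimised at B3LYP-D3(BJ)/def2-SVP, serves both levels; the comparison is of electronic energies in the gas phase; each reaction energy is taken between the reactant and the product, each at its lowest located minimum. For this step the calculation gives a reaction energy of -10.8 kcal/mol at M06-2X/def2-TZVP and of -11.7 kcal/mol at ωB97M-V/def2-TZVP; that is a shift of -0.9 kcal/mol. Over 55 counted steps of this class, the shift has a median of -1.2 kcal/mol, eight of ten from -1.5 kcal/mol to -0.7 kcal/mol; among those counted, this step lies inside that span. For a further step of this class, the class's rule gives that step's reaction energy at ωB97M-V/def2-TZVP as the one at M06-2X/def2-TZVP less 1.2 kcal/mol, usually to within 0.5 kcal/mol (how far that span reaches from its median); what the margin covers is the shift's spread among the counted steps, not the error of either level. On this step: -10.8 kcal/mol less 1.2 kcal/mol gives -12.0 kcal/mol, against -11.7 kcal/mol at ωB97M-V/def2-TZVP; the two values lie 0.3 kcal/mol apart, inside the margin; the rule aside, 0.9 kcal/mol separates the value at M06-2X/def2-TZVP from the value at ωB97M-V/def2-TZVP.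

How often such an estimate holds was counted on some computed cases of the class; for further cases it may hold less often.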